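What can be read off the drawings before any energy is known? In `C[C:1]#[N+:2][CH2-:5]` a methyl group sits on C1, C1 is triply bonded to a positively charged N2, and N2 carries the methylene end C5 with its formal negative charge. In `CO/[CH:4]=[CH:9]/[N+](=O)[O-]` a methoxy group stands on C4 and a nitro group on C9, on opposite sides of the double bond. The product `CO[C@H:4]1[C:1](C)=[N:2][CH2:5][C@@H:9]1[N+](=O)[O-]` is a five-membered ring. C1-C4 forms and C5-C9 forms, C1-N2 drops to a double bond, and C4-C9 drops to a single bond. The formal charges on N2 and C5 are gone in the product as drawn.

How high would one place the saddle point from this alone? The forecaster reasoned that the pairing of C5 with the nitro-bearing carbon and of C1 with the methoxy-bearing carbon should be the less natural orientation for this alkene, a premise that is probably mistaken, since a simple nitrile ylide is usually most nucleophilic at its nitrile carbon, C1, which here meets the electrophilic C4. It reasoned that the ylide should nonetheless react readily with the nitroalkene, and that the substituents should get in each other's way very little. A positive barrier of moderate height was therefore expected. For the reaction energy, the forecaster argued that trading two pi bonds for two carbon-carbon single bonds and quenching the charge separation should release much energy. It thought that the conjugation lost by the methoxy and nitro groups would trim that release somewhat.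

Which number is meant by the barrier has to be fixed before one is quoted: unless something else is named, an energy here is an electronic energy at ωB97M-V/def2-TZVP on geometries from B3LYP-D3(BJ)/def2-SVP in the gas phase, and a barrier is counted from the separated molecules. For this saddle point the calculation finds a barrier in electronic energy above the separated molecules at ωB97M-V/def2-TZVP//B3LYP-D3(BJ)/def2-SVP in the gas phase that comes to 0.9 kcal/mol. Concerning that height, the blind forecast of 9.0 kcal/mol for the barrier in electronic energy above the separated molecules at ωB97M-V/def2-TZVP//B3LYP-D3(BJ)/def2-SVP in the gas phase came out 8.1 kcal/mol too high. Where does the ring lie against the two molecules it is made from? The computed answer is a reaction energy in electronic energy between the separate, relaxed molecules of the two sides at ωB97M-V/def2-TZVP//B3LYP-D3(BJ)/def2-SVP in the gas phase that comes to -74.7 kcal/mol. The blind forecast of -52.0 kcal/mol for the reaction energy in electronic energy between the separate, relaxed molecules of the two sides at ωB97M-V/def2-TZVP//B3LYP-D3(BJ)/def2-SVP in the gas phase came out 22.7 kcal/mol too high.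

What do the same geometries give when the energy is evaluated otherwise? Side by side, on the geometries optimised at B3LYP-D3(BJ)/def2-SVP, the saddle point's and those of the minima on both sides, the barrier in electronic energy above the separated molecules in the gas phase comes to -2.3 kcal/mol at B3LYP-D3(BJ)/def2-SVP, -2.8 kcal/mol at M06-2X/6-31G(d), -1.5 kcal/mol at PBE0-D3(BJ)/def2-TZVP, 2.1 kcal/mol at ωB97X-D/def2-TZVP and 0.9 kcal/mol at ωB97M-V/def2-TZVP. Against the level of the geometry itself, going from B3LYP-D3(BJ)/def2-SVP to M06-2X/6-31G(d)//B3LYP-D3(BJ)/def2-SVP, in electronic energy in the gas phase, moves the barrier, counted from the separated molecules, by 0.5 kcal/mol, which counts as about the same. Likewise, going from B3LYP-D3(BJ)/def2-SVP to PBE0-D3(BJ)/def2-TZVP//B3LYP-D3(BJ)/def2-SVP, in electronic energy in the gas phase, moves the barrier, counted from the separated molecules, by 0.8 kcal/mol, which counts as about the same. For the third of these, going from B3LYP-D3(BJ)/def2-SVP to ωB97X-D/def2-TZVP//B3LYP-D3(BJ)/def2-SVP, in electronic energy in the gas phase, raises the barrier, counted from the separated molecules, by 4.4 kcal/mol.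

What does a surrounding medium do to the number? For acetonitrile, going from the gas phase to a conductor-like polarizable continuum model of acetonitrile at B3LYP-D3(BJ)/def2-SVP, in electronic energy, moves the barrier, counted from the separated molecules, by 0.8 kcal/mol, which counts as about the same. With the other model of that solvent, going from the gas phase to the SMD (solvation model based on density) continuum model of acetonitrile at B3LYP-D3(BJ)/def2-SVP, in electronic energy, moves the barrier, counted from the separated molecules, by 0.1 kcal/mol, which counts as about the same. Turning to toluene, going from the gas phase to a conductor-like polarizable continuum model of toluene at B3LYP-D3(BJ)/def2-SVP, in electronic energy, moves the barrier, counted from the separated molecules, by 0.4 kcal/mol, which counts as about the same. Finally, going from the gas phase to the SMD (solvation model based on density) continuum model of toluene at B3LYP-D3(BJ)/def2-SVP, in electronic energy, moves the barrier, counted from the separated molecules, by 0.6 kcal/mol, which counts as about the same.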